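`COC[C@@H:3]1[CH:6]=[CH:1][CH2:8][O:2][S@:5]1=O`

The ring of atoms in which the bonds change runs from C3 through C6, C1, C8, O2 and S5 back to C3, six atoms as drawn in the reaction `COC[C@@H:3]1[CH:6]=[CH:1][CH2:8][O:2][S@:5]1=O>>COC/[CH:3]=[CH:6]/[CH:1]=[CH2:8].O=[S:5]=[O:2]`. The step drawn here, read from left to right, is a retro-hetero-Diels-Alder loss of sulfur dioxide from a sultine to a diene. The reactant `COC[C@@H:3]1[CH:6]=[CH:1][CH2:8][O:2][S@:5]1=O` carries the whole of this ring. C3 is a saturated ring carbon, bound to S5, to C6, to one hydrogen and to a methoxymethyl group. C6 and C1 are the two alkene carbons of the ring, and each bears one hydrogen. C8 is a ring methylene, bound to C1 and to the ring oxygen O2. O2 links C8 to the sulfur S5, and S5 bears a second oxygen outside the ring, drawn with a double bond. C3 and S5 are both drawn as stereocentres. The one substituent on the ring carbons therefore stands on C3, which is also the carbon bound to sulfur; the ether oxygen of that group lies two bonds from C3. C8, the carbon bound to oxygen, has hydrogens alone beside the ring bonds.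

Two bonds break in this step: the carbon-sulfur bond C3-S5 and the carbon-oxygen bond C8-O2. No bond forms between atoms that were apart in the reactant. Once these two ring bonds are gone, the ring is open and two molecules stand in its place. S5 leaves with O2 and with its outer oxygen as sulfur dioxide `O=[S:5]=[O:2]`, and O2-S5 rises to a double bond. The four carbons C3, C6, C1 and C8 stay joined as a chain and make up the diene `[CH2:8]=[CH:1]/[CH:6]=[CH:3]/COC`. In that chain C3-C6 rises to a double bond, C1-C8 rises to a double bond, and C6-C1 drops to a single bond. The methoxymethyl group stays on C3, the double bond C3-C6 is drawn trans, and C8 ends as a terminal methylene. At the transition state the six reacting atoms form a ring, and its shape is exo.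

A bond's progress is the share made of its change in Wiberg bond order from end to end of the path; the energies, electronic, in the gas phase, at B3LYP-D3(BJ)/def2-SVP, count from the minimum at the reactant end of the path. 17.5 kcal/mol is the barrier, +3.9 kcal/mol the reaction energy. At the saddle point C3-S5 measures 2.32 Å (bond order 0.39) and C8-O2 measures 1.95 Å (bond order 0.41). On the mean the two breaking bonds have come 54% of their way at the saddle point; the 276 steps of its class computed alike show a median of 55%, eight of ten between 53% and 57%: this step lies at the lower edge of that span, within a point of its end. These steps split at their median reaction energy, +7.3 kcal/mol: the less uphill half has its saddle points at a median of 54%, the other half at 56%: in this class the bonds have come less far at the saddle points of the less uphill steps; this step is of the less uphill half. Its class beside two others computed alike, in the order of their median reaction energies; each gives that median and the median of how far the bonds have come at the saddle points: 207 steps of the kind an addition of a singlet carbene to an alkyne (a cyclopropene forms): -55.8 kcal/mol, 27%; 49 steps of the kind a 1,3-dipolar cycloaddition of a nitrile oxide to an imine: -33.2 kcal/mol, 24%; this step's own class, 276 steps: +7.3 kcal/mol, 55%. A next step of this step's class has 2 points to allow for around the class's median: eight of ten or more of its steps keep within that; less far the less uphill that next step is.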